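The reacting atoms form a ring of six atoms, and the step as drawn is `COC(=O)[C@@H:4]([CH3:2])[O:6][C:3](SC)=[S:8]>>COC(=O)[CH:4]=[CH2:2].CS[C:3](=[O:6])[SH:8]`. As drawn, from left to right, this step is a Chugaev elimination. On the left stands one molecule, `COC(=O)[C@@H:4]([CH3:2])[O:6][C:3](=[S:8])SC`, a xanthate ester of methyl lactate. Its carbon C4 is a stereocentre that carries the methyl ester group, and it is tied through O6 to the thiocarbonyl carbon C3. The methyl group on C4 is C2, and H2 is one of its three hydrogens. S8 is the sulfur doubly bonded to C3. On the right stand two molecules. One is methyl acrylate, `[CH2:2]=[CH:4]C(=O)OC`, in which C2 is a methylene end. The other is `CS[C:3](=[O:6])[SH:8]`, a dithiocarbonate with a carbonyl at C3, a methyl group on one sulfur and H2 on the other. The new bond on the product side is H2-S8. The bonds that are gone are H2-C2 and C4-O6. C2-C4 rises to a double bond, and that double bond stands next to the ester carbonyl. O6-C3 rises to a double bond, and O6 is now the carbonyl oxygen at C3. C3-S8 drops to a single bond. The stereocentre at C4 is gone on the right, where C4 carries one hydrogen. The class is one in which one molecule becomes two; for both reaction energies the reactant side's energy is taken off the product side's: a difference between the separate, relaxed molecules of the two sides; a single level serves throughout, B3LYP-D3(BJ)/def2-SVP in the gas phase, for geometries and harmonic frequencies too. For this step the calculation gives a reaction energy of 13.6 kcal/mol in electronic energy and of 9.1 kcal/mol with zero-point energy: its correction is -4.5 kcal/mol. Every vibration keeps some energy even at absolute zero, its zero-point energy; one molecule ends as two, so some vibrations have turned into free motion, and the product side holds less zero-point energy. Over 8,144 computed steps of every class in which one molecule becomes two (up to 24 non-hydrogen atoms), the corrections have their median at -3.8 kcal/mol; -5.0 kcal/mol to -2.4 kcal/mol holds four in five; without a class to go by, the estimate is the electronic reaction energy less 3.8 kcal/mol, give or take 1.4 kcal/mol. The 152 steps counted for this class have their median correction at -5.0 kcal/mol, and four in five of the corrections lie between -5.5 kcal/mol and -4.5 kcal/mol; the step told here stands at the upper end of that range. For a further step of the class: take 5.0 kcal/mol off its electronic reaction energy to obtain the one with zero-point energy; margin 0.5 kcal/mol (how far that range reaches from its median); the two margins come from how far the corrections scatter; the error of the level itself is in neither. Worked on this step, the rule by the count of molecules gives 9.8 kcal/mol; computed: 9.1 kcal/mol; 0.7 kcal/mol apart, inside the count's margin of 1.4 kcal/mol. With the class known, 13.6 kcal/mol less 5.0 kcal/mol comes to 8.6 kcal/mol, which leaves 0.5 kcal/mol to the computed 9.1 kcal/mol, inside the class's margin of 0.5 kcal/mol; on this step the class's rule is the closer of the two.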